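The substrate `N#Cc1ccc([CH2:4][Br:8])cc1` carries its reacting carbon, C4, as a methylene group. On one side C4 is bonded to the bromine Br8, on the other to a benzene ring, and that ring bears a cyano group at the position opposite the methylene group. The second reactant is the bromide ion `[Br-:6]`, a single atom with a negative formal charge.

The whole reaction is `[Br-:6].N#Cc1ccc([CH2:4][Br:8])cc1>>N#Cc1ccc([CH2:4][Br:6])cc1.[Br-:8]`. Br6-C4 forms and C4-Br8 breaks. Apart from the labels, the products are the same two species as the reactants: a benzylic bromide with a cyano group on the ring, and a free bromide ion. The negative formal charge passes from Br6 to Br8.

Several things are open. Does the exchange at C4 pass through an intermediate, or does it go through in a single pass? Where on the way does the transition state lie? How long are the two carbon-bromine contacts at the points along the way, and how much energy does each point cost?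

Two conventions are needed before any number. For the bonds, the bond orders are of Wiberg's kind, in the IAO basis and the charges are IAO charges. For the energies, energies are given in electronic energy at B3LYP-D3(BJ)/ma-def2-SVP (with p functions on hydrogen) in a conductor-like polarizable continuum model of acetonitrile, unless something else is named, and a barrier is counted from the complex of the two partners; the geometries were optimised in that medium too.

The question of an intermediate comes at the start of the walk, and in the calculation the path runs in one stage.

Now to the reactant end. What there is to look at is the pair of contacts at C4, the one to the incoming Br6 and the one to the bromine that C4 still holds. The computed path shows that at 25% of the stretch of the path in which the bonds change the electronic energy at B3LYP-D3(BJ)/ma-def2-SVP (with p functions on hydrogen) in a conductor-like polarizable continuum model of acetonitrile is 8.4 kcal/mol above the complex of the two partners, with Br6-C4 at 2.90 Å (bond order 0.13), C4-Br8 at 2.34 Å (0.67).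

The next thing to look for is the top. How far along does it stand? According to the calculation, the transition state lies at 50% of the stretch of the path in which the bonds change. What do the two contacts at C4 look like there? On the optimised path, at 50% of the stretch of the path in which the bonds change the electronic energy at B3LYP-D3(BJ)/ma-def2-SVP (with p functions on hydrogen) in a conductor-like polarizable continuum model of acetonitrile is 11.5 kcal/mol above the complex of the two partners, with Br6-C4 at 2.62 Å (bond order 0.37), C4-Br8 at 2.62 Å (0.36). As a verdict on its position, judged by how far the bond changes have come, the transition state is central.

How high is this top? Along the path itself the saddle point stands for a barrier of 11.5 kcal/mol in electronic energy above the complex of the two partners at B3LYP-D3(BJ)/ma-def2-SVP (with p functions on hydrogen) in a conductor-like polarizable continuum model of acetonitrile. A single-point energy on the same geometries yields a barrier of 18.1 kcal/mol in electronic energy above the complex of the two partners at ωB97M-V/def2-TZVP//B3LYP-D3(BJ)/ma-def2-SVP (with p functions on hydrogen) in a conductor-like polarizable continuum model of acetonitrile.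

How do the two bonds share the stretch between them? For the breaking bond, C4-Br8 reaches half of its change at 42% of the stretch of the path in which the bonds change. For the forming bond, Br6-C4 reaches half of its change at 58% of that stretch.

What remains is the product end. Here the things to look at are the contact between C4 and Br6, now drawn as a bond, and the distance to which Br8 has withdrawn as a bromide ion. Close to the end of the stretch, at 99% of the stretch of the path in which the bonds change the electronic energy at B3LYP-D3(BJ)/ma-def2-SVP (with p functions on hydrogen) in a conductor-like polarizable continuum model of acetonitrile is 3.3 kcal/mol above the complex of the two partners, with Br6-C4 at 2.09 Å (bond order 0.86), C4-Br8 at 3.13 Å (0.04).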